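Start with what sits on the reacting carbons. In `Br[c:2]1o[cH:4][cH:7][cH:5]1` the five-membered ring holds one oxygen; C2 carries the bromine, and C4, on the other side of the oxygen, carries only hydrogen. C5 and C7 are the two remaining ring carbons. In `C/[CH:3]=[CH:9]/C#N` the double bond is C3-C9, with a methyl group on C3 and the cyano group on C9.

The product `C[C@H:3]1[C@:2]2(Br)O[C@@H:4]([CH:7]=[CH:5]2)[C@@H:9]1C#N` tells which ends meet. C2-C3 forms, so the carbon with the bromine is joined to the carbon with the methyl group. C4-C9 forms, so the unsubstituted ring carbon is joined to the carbon with the cyano group. C2-C5 drops to a single bond, C7-C4 drops to a single bond, and C3-C9 drops to a single bond. C5-C7 rises to a double bond. The oxygen ends up as a bridge between C2 and C4. At the saddle point the reacting atoms form a ring of six atoms, and its shape is exo. The geometry was found at B3LYP-D3(BJ)/def2-SVP.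

How high is the barrier, what does the reaction give back, and how far does the answer depend on the level named beside it?

A word on conventions: what follows is electronic energy at B3LYP-D3(BJ)/def2-SVP in the gas phase wherever nothing else is named, with each barrier counted from the separated molecules. At the saddle point the calculation finds a barrier of 17.7 kcal/mol in electronic energy above the separated molecules at B3LYP-D3(BJ)/def2-SVP in the gas phase. For the product side there is a reaction energy in electronic energy between the separate, relaxed molecules of the two sides at B3LYP-D3(BJ)/def2-SVP in the gas phase that comes to -9.5 kcal/mol.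

Now the single points, beginning with the levels that share the name of the geometry's own. One of them yields a barrier of 27.7 kcal/mol in electronic energy above the separated molecules at B3LYP/def2-SVP//B3LYP-D3(BJ)/def2-SVP in the gas phase. In electronic energy in the gas phase, the change from B3LYP-D3(BJ)/def2-SVP to B3LYP/def2-SVP//B3LYP-D3(BJ)/def2-SVP raises the barrier, counted from the separated molecules, by 10.0 kcal/mol. Next comes a barrier of 26.8 kcal/mol in electronic energy above the separated molecules at B3LYP/6-31G(d)//B3LYP-D3(BJ)/def2-SVP in the gas phase. In electronic energy in the gas phase, the change from B3LYP-D3(BJ)/def2-SVP to B3LYP/6-31G(d)//B3LYP-D3(BJ)/def2-SVP raises the barrier, counted from the separated molecules, by 9.1 kcal/mol.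

Then the next family of levels, which has a barrier of 17.5 kcal/mol in electronic energy above the separated molecules at M06-2X/6-31G(d)//B3LYP-D3(BJ)/def2-SVP in the gas phase. In electronic energy in the gas phase, the change from B3LYP-D3(BJ)/def2-SVP to M06-2X/6-31G(d)//B3LYP-D3(BJ)/def2-SVP moves the barrier, counted from the separated molecules, by 0.2 kcal/mol, which counts as about the same. With the other basis set, in electronic energy in the gas phase, the change from B3LYP-D3(BJ)/def2-SVP to M06-2X/def2-TZVP//B3LYP-D3(BJ)/def2-SVP raises the barrier, counted from the separated molecules, by 3.5 kcal/mol. For the remaining level, in electronic energy in the gas phase, the change from B3LYP-D3(BJ)/def2-SVP to PBE0-D3(BJ)/def2-TZVP//B3LYP-D3(BJ)/def2-SVP moves the barrier, counted from the separated molecules, by 0.6 kcal/mol, which counts as about the same.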